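The step `N#CC[C:1](CC#N)=[O+:6][O-:8]>>N#CC[C:1]1(CC#N)[O:6][O:8]1` has one bond to make and none to break outright: C1-O8 forms, and C1-O6 drops to a single bond. The reactant `N#CC[C:1](CC#N)=[O+:6][O-:8]` is a carbonyl oxide: C1 is doubly bonded to O6, and O6 is singly bonded to the terminal oxygen O8. O6 carries the formal positive charge and O8 the formal negative one, so the molecule is neutral overall. C1 also bears two identical cyanomethyl groups, so the ring carbon of the product is no stereocentre. Each methylene carbon links C1 to a cyano group, and these links appear unchanged on the product side. The product `N#CC[C:1]1(CC#N)[O:6][O:8]1` is a dioxirane. Its three-membered ring holds one carbon and two oxygens. Every atom of that ring is formally uncharged, so both formal charges of the reactant are gone. The oxygen-oxygen bond is drawn single on both sides of the arrow and stays out of the bookkeeping. The atoms on both sides are the same, so reactant and product are isomers, and the change is an intramolecular ring closure. The electrons can be counted from the drawn structures. A lone pair on O8 becomes the new bond C1-O8, and the second pair of the double bond becomes a lone pair on O6, which removes the positive charge there. C1 has three neighbours in the reactant and four in the product, while O8 goes from one neighbour to two. How high is the barrier on the way from the open structure to the ring? Energies are electronic, at B3LYP-D3(BJ)/def2-SVP; the barrier is counted from the minimum at the reactant end of the path; each number in a solvent rests on single points at the gas-phase geometries and is set against the gas phase; 0.5 kcal/mol or less counts as about the same. The calculation finds for this ring closure a barrier of 24.8 kcal/mol in the gas phase. With the conductor-like model, acetonitrile lowers the barrier by 0.3 kcal/mol; toluene lowers it by 0.2 kcal/mol: both count as about the same as in the gas phase. With SMD, acetonitrile lowers the barrier by 0.5 kcal/mol; toluene lowers it by 0.2 kcal/mol: both count as about the same as in the gas phase. The conductor-like model and SMD lie within 0.5 kcal/mol of each other in the barrier, for each solvent. By charge is meant the IAO charge. The labelled atoms are C1, the carbon bearing both cyanomethyl groups, and the oxygens O6 and O8; at them C1-O8 forms and C1-O6 drops to a single bond. Signs aside, the labelled atoms bear 0.18 e more charge at the transition state than at the reactant end of the path. Of every 100 steps computed alike whose labelled atoms bear over 0.10 e more charge, signs aside, at the transition state, acetonitrile in the conductor-like model lowers the barrier in 62, leaves it about the same in 21 and raises it in 17: this step is one of the 21 with about the same barrier; in SMD acetonitrile leaves this step's barrier about the same.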